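A methyl group and a nitrophenyl group sit on the two carbons of one ring double bond in `C[C:8]1=[C:10](c2ccc([N+](=O)[O-])cc2)[CH2:3][CH:11]=[CH:4][CH2:5]1`: the methyl group on C8 and, on C10, the nitrophenyl group, its nitro group para to the bond that joins the two rings. The reaction as drawn is `C[C:8]1=[C:10](c2ccc([N+](=O)[O-])cc2)[CH2:3][CH:11]=[CH:4][CH2:5]1>>C[c:8]1[c:10](-c2ccc([N+](=O)[O-])cc2)[cH:3][cH:11][cH:4][cH:5]1.[H][H]`. The step drawn here, read from left to right, is a loss of dihydrogen from a cyclohexa-1,4-diene to an arene.

Which atoms give up hydrogen? The six-membered ring holds two methylene carbons, C3 and C5, and they stand opposite each other. C3 bears H3 and another hydrogen and lies between C10 and C11. C5 bears H5 and another hydrogen and lies between C8 and C4. The nitrophenyl group thus stands on a neighbour of C3, and the methyl group on a neighbour of C5. The other ring double bond joins C4 and C11, and each of these two carbons bears one hydrogen.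

Which bonds break, and which one forms? Two bonds break, H3-C3 and C5-H5, and one bond forms, H3-H5, between the hydrogens taken from the two opposite carbons. The methyl group and the nitrophenyl group stay on their carbons.

What happens to the bonds of the ring? C3-C10, C3-C11, C8-C5 and C5-C4 are drawn single in the reactant, and each gains double-bond character. C10-C8 and C4-C11 are drawn double, and each drops in bond order.

What is new in the product? In `C[c:8]1[cH:5][cH:4][cH:11][cH:3][c:10]1-c1ccc([N+](=O)[O-])cc1` a benzene ring has taken the place of the diene ring, and C3 and C5 now bear one hydrogen each. Beside it stands dihydrogen, `[H][H]`.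

Electronic energies in the gas phase, barriers from the reactant at its lowest located minimum; both levels on geometries from B3LYP-D3(BJ)/def2-SVP. The barrier of this step: 45.6 kcal/mol at B3LYP-D3(BJ)/def2-SVP; 49.8 kcal/mol at ωB97M-V/def2-TZVP; the move, +4.2 kcal/mol. Of its class 73 steps are computed alike: for them that move has a median of +3.6 kcal/mol, and eight of ten lie between +3.2 kcal/mol and +4.0 kcal/mol: this step lies over the upper end of that span. In eight of ten or more of these steps the class's median, added to the barrier at B3LYP-D3(BJ)/def2-SVP, gave the barrier at ωB97M-V/def2-TZVP to within 0.4 kcal/mol: on a next step of the class computed alike allow for that much. Held against this step: the sum, 49.2 kcal/mol, lies 0.6 kcal/mol from the barrier at ωB97M-V/def2-TZVP, 49.8 kcal/mol: outside the allowance.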